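Good morning, everyone. We begin at the reactant end of the path, with the molecule as drawn and every bond in its place. Here is the step: `C[Si](C)(C)CC[CH2:9][N+:3]#[C-:1]>>C[Si](C)(C)CC[CH2:9][C:1]#[N:3]`.

As drawn, from left to right, this step is a rearrangement of an isocyanide to a nitrile.

Read the left side with me. What do you see at the far end of the chain? A silicon atom carrying three methyl groups. From that silicon run three methylene carbons in a row, and counted from the silicon, the third is C9. What is C9 attached to? To N3, and N3 is joined by a triple bond to the terminal carbon C1. Look at the formal charges: N3 carries a plus and C1 a minus.

Now read the right side. The silicon, its methyl groups and the chain stand as they did. C9 now carries C1, and C1 is joined by a triple bond to N3, which has become the terminal atom. Neither of these two atoms carries a formal charge any more.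

Which bonds must change, then? Two of them: C9-C1 forms and C9-N3 breaks. The link between C1 and N3 is drawn as a triple bond on both sides. C9 keeps its place in the chain; what differs is which of the two atoms is bonded to it.

That leaves you with three open questions. How high is the barrier? Where along the path does the transition state lie? And do the two bonds change together or one after the other? For the answers we go to the calculation and walk the path from the reactant end.

Two conventions come along with us. What follows is electronic energy at B3LYP-D3(BJ)/def2-SVP in the gas phase wherever nothing else is named, with each barrier counted from the minimum at the reactant end of the path. By bond order is meant the Wiberg bond order in the IAO basis.

Keep your eye on two contacts as we go: the distance from C9 to C1 and the distance from C9 to N3, each with its bond order. Look at C9 and its two neighbours here. At 4% of the stretch of the path in which the bonds change the electronic energy at B3LYP-D3(BJ)/def2-SVP in the gas phase is 19.7 kcal/mol above the minimum at the reactant end of the path, with C9-C1 at 2.27 Å (bond order 0.07), C9-N3 at 1.49 Å (0.91).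

Now turn to the top of the path. Where does the transition state lie? The transition state comes at 57% of the stretch of the path in which the bonds change, and judged by how far the bond changes have come, the transition state is central. How high is it? The climb to it comes out as a barrier in electronic energy above the minimum at the reactant end of the path at B3LYP-D3(BJ)/def2-SVP in the gas phase that comes to 43.1 kcal/mol. Right beside that figure stands a barrier in electronic energy above the minimum at the reactant end of the path at ωB97M-V/def2-TZVP//B3LYP-D3(BJ)/def2-SVP in the gas phase that comes to 37.5 kcal/mol.

And the two bonds, do they change together or one after the other? Along the path the bonds change in one stage. C9-C1 reaches half of its change at 57% of the stretch of the path in which the bonds change, and C9-N3 reaches half of its change at 51% of that stretch.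

Now carry on toward the product side and look at the same three atoms again: C9, C1 and N3. At 97% of the stretch of the path in which the bonds change the electronic energy at B3LYP-D3(BJ)/def2-SVP in the gas phase is 18.8 kcal/mol above the minimum at the reactant end of the path, with C9-C1 at 1.54 Å (bond order 0.97), C9-N3 at 2.25 Å (0.06). The point at 97% of that stretch is not the path's end: its energy stands 38.8 kcal/mol above the minimum at the product end of the path. Over the whole step the calculation gives a reaction energy in electronic energy between the minima at the two ends of the path at B3LYP-D3(BJ)/def2-SVP in the gas phase that comes to -20.0 kcal/mol.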